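Let us take the bonds by their labels, on this drawing: `Fc1cccc([N:3]=[N+:4]=[N-:2])c1.C/[CH:7]=[CH:1]/CC#N>>C[C@H:7]1[N:3](c2cccc(F)c2)[N:4]=[N:2][C@@H:1]1CC#N`. N3-C7 forms and N2-C1 forms, and no bond is drawn as breaking outright. N3-N4 drops to a single bond, and C7-C1 drops to a single bond. The two new bonds close a ring of five atoms: C7, N3, N4, N2 and C1.

Now the two molecules, one at a time. The azide `Fc1cccc([N:3]=[N+:4]=[N-:2])c1` is a chain of three nitrogens: N3 carries the fluorinated aryl ring, N4 stands in the middle with a formal positive charge, and N2 sits at the free end with a formal negative charge. The alkene `C/[CH:7]=[CH:1]/CC#N` has a double bond between C7 and C1; C7 carries a methyl group and C1 carries a cyanomethyl group. The two ends of each molecule differ.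

The same two molecules can meet the other way round as well: `Fc1cccc([N:3]=[N+:4]=[N-:2])c1.C/[CH:7]=[CH:1]/CC#N>>C[C@@H:7]1[N:2]=[N:4][N:3](c2cccc(F)c2)[C@H:1]1CC#N`. Here N3-C1 forms and N2-C7 forms, and again a ring of five atoms closes. We call the pairing of N3-C7 with N2-C1 path 1, and the pairing of N3-C1 with N2-C7 path 2. On path 1 the nitrogen with the aryl ring ends up bonded to the carbon with the methyl group; on path 2 it ends up bonded to the carbon with the cyanomethyl group.

A word on our terms before we go on: by bond order is meant the Wiberg bond order in the IAO basis, by charge the IAO charge, at B3LYP-D3(BJ)/def2-SVP. Three things are open. How far along is each transition state? What charges do the reacting atoms carry there? How high is each barrier?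

We start with the transition states, where the reacting atoms form a ring of five atoms on each path. How far along are they? The transition state is early in both paths. And the charges? For the pairing that brings N2 to C1, the structure carries -0.16 e on N2 at the transition state of path 1, alongside -0.08 e on C7 and -0.14 e on C1. For the pairing that brings N2 to C7, the structure carries -0.14 e on N2 at the transition state of path 2, alongside -0.12 e on C7 and -0.09 e on C1.

Now the height of each barrier, and here we fix our convention. The setting, unless another is named: electronic energy, ωB97M-V/def2-TZVP//B3LYP-D3(BJ)/def2-SVP, the gas phase, with a barrier measured from the separated molecules. Both paths start from the same two molecules. Set the two side by side: the barrier in electronic energy above the separated molecules at ωB97M-V/def2-TZVP//B3LYP-D3(BJ)/def2-SVP in the gas phase on path 1, 19.0 kcal/mol, and that on path 2, 19.5 kcal/mol, are about the same. How wide is the gap between them? The barrier in electronic energy above the separated molecules at ωB97M-V/def2-TZVP//B3LYP-D3(BJ)/def2-SVP in the gas phase of path 2 and that of path 1 lie 0.5 kcal/mol apart, which counts as about the same. What do we write on the board about the fork? Path 1 and path 2 lie too close to name a winner.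

What do the two transition states share? The two paths are about the same in the mean share of their change in bond order that the two forming bonds have made, the charge on N3 and the synchronicity, all at the transition state. What stays different is the connectivity we drew at the start: N3 on C7 against N3 on C1. And the two ring products, each counted from the same starting molecules? The reaction energy in electronic energy between the separate, relaxed molecules of the two sides at ωB97M-V/def2-TZVP//B3LYP-D3(BJ)/def2-SVP in the gas phase on path 1, -32.0 kcal/mol, and that on path 2, -31.7 kcal/mol, are about the same. And the barriers from the method that gave us the geometries? The barrier in electronic energy above the separated molecules at B3LYP-D3(BJ)/def2-SVP in the gas phase on path 1, 12.7 kcal/mol, and that on path 2, 13.1 kcal/mol, are about the same.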